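A: Start with the groups next to the metal in this step: `[Pd+:1](<-[P:4](C)(c1ccccc1)C)(<-[OH:2][B-:5]1(OCCO1)[c:6]1ccc(F)cc1)[c:3]1c(sc(c1)S(=O)(N)=O)Sc1ccc(cc1)NC(=O)C>>[Pd:1](<-[P:4](c1ccccc1)(C)C)([c:3]1c(sc(c1)S(=O)(N)=O)Sc1ccc(cc1)NC(=O)C)([c:6]1ccc(F)cc1)<-[OH:2][B:5]1OCCO1`. Pd1 carries dimethylphenylphosphine through P4. A thienyl ring sits on Pd1 through C3, carrying a sulfonamide and, on the neighbouring carbon, a sulfur link to an acetamidophenyl ring.

B: The hydroxyl O2 also sits on Pd1 and links it to B5, which carries a glycol ring and the fluorophenyl group. At the start C6 is bound to B5 and already reaches the fourth site on Pd1.

A: What happens here is an aryl transfer from boron to palladium (a transmetalation). Pd1-C6 forms and C6-B5 breaks.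

B: The origin of the energies and structures is the neural network potential OrbMol v2. First, though, tell me the blind forecast, made from the drawing alone.

A: The forecaster saw a cationic palladium holding an electron-poor thienyl ring, with the sulfonamide pulling density away, and a compact, strongly donating phosphine. The oxygen bridge and the contact at the ipso carbon meant, in this reading, that the costly part of the approach was already paid for, with no ligand to lose and no bridge to build. The step therefore looked like a slide of the carbon from boron onto palladium, the ring tilting as its face turned toward the metal while boron flattened, helped by donation from the glycol oxygens. The fluorine was thought to weaken the ring's nucleophilicity slightly, yet activated tetrahedral boron promised a modest barrier. A charge-separated start collapsing into a neutral arrangement with a strong bond from palladium to the aryl looked clearly downhill, though the aryl opposite phosphorus and the weak neutral oxygen donor were counted as a penalty. With a downhill step, the saddle point was placed early to central, the forming bond already nearly finished and the breaking bond only partly stretched.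

B: Barriers start from the starting minimum, in gas-phase electronic energy.

A: The calculation found a saddle point 12.6 kcal/mol above the start.

B: The path started from a single initial conformer.

A: On the barrier the forecaster gave 9.0 kcal/mol, which is 3.6 kcal/mol too low. The profile also holds a return barrier of 18.4 kcal/mol.

B: The second minimum sits 5.8 kcal/mol below the first. The guess for end minus start, -13.0 kcal/mol, lay 7.2 kcal/mol too low.

A: The potential was fitted to ωB97M-V in def2-TZVPD.

B: Now the geometry. At the transition state C6 stands opposite P4, and O2 opposite C3. In the first minimum Pd1-C6 is 2.43 Å, at the saddle point 2.18 Å, in the second minimum 2.08 Å. The forecast of 2.20 Å for the forming bond at the transition state came out 0.02 Å too long.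

A: In the first minimum C6-B5 is 1.63 Å, at the transition state 1.96 Å. On the breaking bond at the saddle point the forecaster offered 1.80 Å, which is 0.16 Å too short.

B: Around boron, the total of the angles between the oxygens at B5 is 326° in the first minimum, 341° in the transition structure and 360° in the second minimum. In the first minimum B5-O2 is 1.54 Å, at the saddle point 1.45 Å, in the second minimum 1.37 Å.

A: On the metal, Pd1-O2 is 2.11 Å in the first minimum and 2.13 Å at the saddle. The angle C3-Pd1-C6 runs from 110° through 96° in the transition structure to 89°.

B: Only this step of the cycle was calculated.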